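`C[C@@]1(CO)C[C@@H:9]2[CH:1]=[N:4][C@@:5]1(C)[N:3]=[N:7]2`

C5 carries a methyl group and C9 carries a hydrogen, and these two carbons are the bridgeheads of the reactant, `C[C@@]1(CO)C[C@@H:9]2[CH:1]=[N:4][C@@:5]1(C)[N:3]=[N:7]2`. Next to C5 stands a quaternary ring carbon bearing a methyl group and a hydroxymethyl group. Next to C9 stands a ring methylene, and this methylene is joined to the quaternary carbon. That pair of carbons is one of three bridges of two atoms each that run between C5 and C9. The second bridge is N3 and N7, joined by a double bond, with N3 on C5 and N7 on C9. The third is C1 and N4, also joined by a double bond, with C1 on C9 and N4 on C5. C1 bears a hydrogen, while N3, N4 and N7 bear no substituent. Any two of the bridges, with the two bridgeheads, make a six-membered ring.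

In this step C5-N3 and N7-C9 break, and the two nitrogen atoms leave as dinitrogen, `[N:7]#[N:3]`, in which N3-N7 rises to a triple bond. In the remaining ring, C5-N4 rises to a double bond, C1-N4 drops to a single bond and C9-C1 rises to a double bond. What stays behind is `C[C:5]1=[N:4][CH:1]=[CH:9]C[C@@]1(C)CO`, a six-membered ring holding one nitrogen. Going round it, the atoms are N4, C5, the quaternary carbon, the methylene, C9 and C1, and then N4 again. C5 keeps its methyl group, and C9 and C1 keep one hydrogen each. The quaternary carbon keeps its methyl and hydroxymethyl groups and stands between C5 and the methylene.

For this reaction's class there is a card, counted over 40 reactions that we computed ourselves; as drawn, each is a retro-Diels-Alder loss of dinitrogen from the bicyclic adduct of an azine and an alkene, and each has a path that joins its two ends; all of them start from the adduct of a 1,2,4-triazine and a 1,1-disubstituted alkene. A barrier counts from the minimum at the reactant end of the path; all energies are electronic, at ωB97M-V/def2-TZVP//B3LYP-D3(BJ)/def2-SVP in the gas phase. The card's median barrier is 10.2 kcal/mol, and eight of ten of its barriers lie between 9.3 kcal/mol and 11.2 kcal/mol. How far such an estimate carries, the members show: left out in turn and given the median of the others, they are missed by 0.7 kcal/mol on the mean; for 100% of them the estimate lies within two kcal/mol. Left out in its turn, this reaction is given 10.2 kcal/mol. The calculation gives a barrier of 10.3 kcal/mol. Among the card's barriers this one lies inside the span that holds eight of ten. The estimate missed by 0.1 kcal/mol, too low; that is smaller than the card's mean error of 0.7 kcal/mol. At the saddle point, for C5-N3 the card's middle eight tenths run from 1.80 Å to 1.87 Å, the card's estimate is 1.82 Å, the calculated length 1.81 Å; for N7-C9 the card's middle eight tenths run from 1.77 Å to 1.84 Å, the card's estimate is 1.82 Å, the calculated length 1.85 Å. By how far its bonds have changed, this is an early transition state.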